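`C[C:9](C)=[S+:8][O-:5].O=C/[CH:3]=[CH:7]/C(F)(F)F`

The ring of atoms where the bonds change, to keep in view throughout: at the saddle point the reacting atoms C9, S8, O5, C3 and C7 form a ring of five atoms, and the transition state is exo, with the formyl group s-cis to the reacting double bond beside it. The step as drawn, labels on: `C[C:9](C)=[S+:8][O-:5].O=C/[CH:3]=[CH:7]/C(F)(F)F>>C[C:9]1(C)[S:8][O:5][C@H:3](C=O)[C@H:7]1C(F)(F)F`. Left partner: `CC(C)=[S+][O-]`, the sulfine. Right partner: `O=C/C=C/C(F)(F)F`, the alkene. The step drawn here, read from left to right, is a 1,3-dipolar cycloaddition of a sulfine (a thiocarbonyl oxide) to an alkene.

Go through the sulfine atom by atom. C9 is its carbon end: it carries two methyl groups and is double-bonded to S8. S8 bears the formal plus charge and is singly bonded to O5, which bears the formal minus charge. The three atoms C9, S8 and O5 make up the dipole, with carbon and oxygen as its two ends.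

Now the alkene. C3 and C7 are the two carbons of the double bond, each with one hydrogen, and the double bond is drawn trans. C3 carries the formyl group, so a carbonyl stands directly next to a reacting carbon. C7 carries the trifluoromethyl group.

Which bonds change? Two bonds form. C9-C7 is a new bond, joining the dimethyl carbon to the carbon with the trifluoromethyl group. O5-C3 is a new bond, joining the oxygen end to the carbon with the formyl group. C9-S8 drops to a single bond. C7-C3 drops to a single bond. S8-O5 is drawn single on both sides of the arrow. Every atom of both partners ends up in the one product, and the formal charges on S8 and O5 are gone from the drawing.

The product is `C[C:9]1(C)[S:8][O:5][C@H:3](C=O)[C@H:7]1C(F)(F)F`, drawn with a five-membered ring. Walk round it: C9, S8, O5, C3, C7 and back to C9. C9 is now a ring carbon with both methyl groups on it and no hydrogen. S8 has two neighbours, C9 and O5. C3 holds the formyl group and a hydrogen, C7 holds the trifluoromethyl group and a hydrogen, and each of these two ring carbons is drawn with a defined configuration. Both groups stay intact outside the ring.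

At B3LYP-D3(BJ)/def2-SVP in the gas phase: electronic energies, counted from the complex of the two partners; a bond's progress is the share made of its change in Wiberg bond order between the path's two ends. This step's barrier is 18.3 kcal/mol and its reaction energy -25.2 kcal/mol. The saddle point in numbers: C9-C7 2.19 Å (bond order 0.42) and O5-C3 2.11 Å (bond order 0.35). 39%: so far, on the mean, the two forming bonds have come at the saddle point; over 299 steps of the class, computed alike, the median is 37%, and the middle eight tenths run from 33% to 39%: this step lies at the upper edge of that span, within a point of its end. Up to a reaction energy of -30.6 kcal/mol, their median, these steps make up the more downhill half, with saddle points at a median of 36%; the other half at 38%: in this class the bonds have come less far at the saddle points of the more downhill steps; this step is of the less downhill half. Its class beside two others computed alike, in the order of their median reaction energies; each gives that median and the median of how far the bonds have come at the saddle points: a 1,3-dipolar cycloaddition of a nitrile imine to an alkyne, 149 steps: -107.9 kcal/mol, 15%; this step's class, 299 steps: -30.6 kcal/mol, 37%; a cheletropic loss of sulfur dioxide from a 3-sulfolene to a diene, 408 steps: +1.1 kcal/mol, 54%. In this step's class the bonds have come within 4 points of the class's median in eight of ten or more of the steps: so much to allow for on a next step of the class; less far the more downhill that next step is. Oxidised sulfur needs a larger basis than def2-SVP. With the geometries unchanged, a better level, ωB97M-V/def2-TZVP, gives this step a barrier of 27.2 kcal/mol and a reaction energy of -22.3 kcal/mol. At ωB97M-V/def2-TZVP the median reaction energy for this step's class would be about -27 kcal/mol in place of -30.6 kcal/mol. At ωB97M-V/def2-TZVP the median reaction energy for the cheletropic loss of sulfur dioxide from a 3-sulfolene to a diene would be about +14 kcal/mol in place of +1.1 kcal/mol.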